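Which bonds have to be made and broken in `CC[n:9]1[n:6][c:7](-c2cccc(F)c2)[o:3][c:2]1=O>>CC[N-:9][N+:6]#[C:7]c1cccc(F)c1.O=[C:2]=[O:3]`: do C7-O3 and N9-C2 both have to go?

As drawn, from left to right, this step is a loss of carbon dioxide from a 1,3,4-oxadiazol-2(3H)-one to a nitrile imine.

C7-O3 and N9-C2 are the two bonds that break, and the right side holds no new bond between atoms that stand apart on the left. The molecule on the left is a neutral five-membered ring. Its ring atoms, in order, are N9, N6, C7, O3 and C2. N9 bears an ethyl group, C7 bears a meta-fluorophenyl group, and C2 bears a carbonyl oxygen that has no label. N6 carries no substituent. The two breaks divide the ring atoms between two molecules: N9, N6 and C7 make up the core of one, while C2 and O3 belong to the other.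

The first molecule on the right is the nitrile imine, an open chain of three labelled atoms. At one end stands N9, with the ethyl group and a formal negative charge. N6 stands in the middle, with a formal positive charge. At the other end stands C7, with the meta-fluorophenyl group. C7-N6, drawn double in the ring, is drawn triple here. The second molecule on the right is carbon dioxide, built from C2, O3 and the unlabelled carbonyl oxygen. C2-O3 rises to a double bond, and C2 now has a double bond to each oxygen.

Electronic energies in the gas phase are used throughout; both levels are run on one set of geometries, from B3LYP-D3(BJ)/def2-SVP; reaction energies are differences between the separate, relaxed molecules of the two sides. This step's reaction energy is 45.8 kcal/mol at B3LYP/def2-SVP and 50.0 kcal/mol at B3LYP-D3(BJ)/def2-SVP, a shift of +4.2 kcal/mol. In this class, with 111 steps counted, the shift has its median at +4.6 kcal/mol; +3.9 kcal/mol to +5.1 kcal/mol holds eight of ten; this step is among those counted and lies inside that span. For a further step in this class, add 4.6 kcal/mol to the value at B3LYP/def2-SVP, and the result estimates that step's reaction energy at B3LYP-D3(BJ)/def2-SVP, usually to within 0.7 kcal/mol (how far that span reaches from its median); the margin tells how well the one level can stand in for the other in this class, not how accurate either is. Worked on this step, 45.8 kcal/mol plus 4.6 kcal/mol makes 50.4 kcal/mol; at B3LYP-D3(BJ)/def2-SVP the calculation gives 50.0 kcal/mol, a gap of 0.4 kcal/mol, inside the margin.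

How often such an estimate holds was counted on some computed cases of the class; for further cases it may hold less often.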